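How does this open chain become a ring, `CCC/[C:2](=[N:3]\C)[C:4](C)=[N+:6]=[N-:1]>>CCC[c:2]1[n:3](C)[n:1][n:6][c:4]1C`, and how high is the barrier on the way?

Start with the bonds. One new bond has to be made, N3-N1, and nothing has to break outright. Several bonds already in place change their order instead. C2-C4, a single bond in the open chain, gains double-bond character. N3-C2, the double bond of the imine, drops to a single bond when the ring is written with localised bonds, and so does C4-N6. N6-N1 belongs on the list as well, although it is drawn as a double bond in the chain and can be written as one in the ring, so leave that bond to the calculated bond orders.

Now read the reactant along its backbone. C2 carries the propyl group and a double bond to N3, and N3 carries a methyl group. C4, joined to C2, carries a methyl group and a double bond to N6. N6 is double-bonded in turn to the terminal N1, so C4, N6 and N1 make up the diazo group, with the formal plus on N6 and the formal minus on N1. As drawn, the methyl group on N3 stands on the same side of the imine double bond as the propyl group, opposite C4.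

Count along the chain: N3, C2, C4, N6, N1. That is five atoms, and both ends are nitrogens. Joining the ends closes a five-membered ring, and no atom enters or leaves, so the reaction is an isomerisation. The product is a triazole with three nitrogens in a row, N3, N1 and N6, and two carbons, C2 and C4. N1, the terminal nitrogen of the chain, becomes the middle one of the three. The formal charges of the diazo group are gone from the product as drawn. The propyl group stays on C2, the methyl groups stay on C4 and N3, and no carbon-hydrogen bond takes part.

That leaves the height of the barrier for this one step.

No structure was relaxed in a solvent: each number there rests on single points at the gas-phase geometries and is set against the gas phase; energies are electronic, at B3LYP-D3(BJ)/def2-SVP, the barrier counted from the minimum at the reactant end of the path; 0.5 kcal/mol or less counts as about the same.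

The calculation finds a barrier of 4.7 kcal/mol in the gas phase for this ring closure.

With the conductor-like model, acetonitrile raises the barrier by 0.3 kcal/mol; toluene raises it by 0.2 kcal/mol: both count as about the same as in the gas phase.

With SMD, acetonitrile leaves the barrier unchanged to the tenth of a kcal/mol; toluene lowers it by 0.3 kcal/mol: both count as about the same as in the gas phase.

The conductor-like model and SMD lie within 0.5 kcal/mol of each other in the barrier, for each solvent.

By charge is meant the IAO charge.

The labelled atoms are C2, N3, N1, N6 and C4, the chain of five as drawn, and at them N3-N1 forms, C2-C4 gains double-bond character, N3-C2 and C4-N6 drop to single bonds and N6-N1 also changes.

The labelled atoms bear 0.21 e less charge, whatever its sign, at the transition state than at the reactant end of the path.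

Of every 100 steps computed alike whose labelled atoms bear over 0.10 e less charge, signs aside, at the transition state, acetonitrile in the conductor-like model lowers the barrier in 30, leaves it about the same in 35 and raises it in 35: this step is one of the 35 with about the same barrier; in SMD acetonitrile leaves this step's barrier about the same.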